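`COC(=O)C[N+:3](=[CH2:6])[O-:8].COC[CH:2]=[CH2:7]`

What can be claimed from the drawing alone, before any number? Both reactions share one partner, `[CH2:6]=[N+:3]([O-:8])CC(=O)OC`. It has a methylene end, C6, a positively charged nitrogen, N3, that carries the ester side chain, and a negatively charged oxygen, O8. The other partner is an alkene with a bare methylene end, C7, and a carbon, C2, that bears the group being varied. In `[CH2:7]=[CH:2]COC` the group on C2 is methoxymethyl, and in `C=CC1CC1` it is cyclopropyl.

The methoxymethyl member runs as `COC(=O)C[N+:3](=[CH2:6])[O-:8].COC[CH:2]=[CH2:7]>>COC[C@H:2]1[CH2:6][N:3](CC(=O)OC)[O:8][CH2:7]1`, the cyclopropyl member as `COC(=O)C[N+:3](=[CH2:6])[O-:8].C1CC1[CH:2]=[CH2:7]>>COC(=O)C[N:3]1[CH2:6][C@H:2](C2CC2)[CH2:7][O:8]1`. Two bonds form in each: C6-C2 and O8-C7. Each product holds a ring of five atoms. C6-N3 drops to a single bond, and so does C2-C7.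

The change therefore sits directly on a reacting atom: C2 gains a bond, and C7, its neighbour, gains the other. That leaves three things to establish. Does the group on C2 alter the barrier at all? Does the bond at C2 respond, or the bond at the neighbouring carbon? Does the step end at a different energy?

The barrier has to come before anything else, and a barrier needs a convention. Energies are given in electronic energy at ωB97M-V/def2-TZVP//B3LYP-D3(BJ)/def2-SVP in the gas phase and a barrier is counted from the separated molecules, unless something else is named. Across the pair, from the cyclopropyl member to the methoxymethyl member the barrier in electronic energy above the separated molecules at ωB97M-V/def2-TZVP//B3LYP-D3(BJ)/def2-SVP in the gas phase goes down by 1.8 kcal/mol, from 13.4 kcal/mol to 11.6 kcal/mol.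

One number for each member says nothing yet about the structures behind it. What do the two transition states look like? The methoxymethyl member passes through an exo transition state, the reacting atoms forming a ring of five atoms, and the cyclopropyl member through an exo transition state with a ring of five atoms.

Shape alone is a weak test, and a finer one needs bond orders: bond orders are Wiberg bond orders in the IAO basis, at B3LYP-D3(BJ)/def2-SVP. Where on the path does each saddle point stand? In the calculation, the transition state is early in both members.

Now the bonds one at a time. How far has C6-C2 come, on the carbon that carries the group, and how far O8-C7, on the carbon beside it? The two members are about the same in the mean share of their change in bond order that the two forming bonds have made, the share of its change in bond order that C6-C2 has made, the share of its change in bond order that O8-C7 has made and the synchronicity, all at the transition state.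

What about the far end of the step, once the ring has closed? Here the reaction energy in electronic energy between the separate, relaxed molecules of the two sides at ωB97M-V/def2-TZVP//B3LYP-D3(BJ)/def2-SVP in the gas phase for the methoxymethyl member, -36.6 kcal/mol, is lower than that for the cyclopropyl member, -34.9 kcal/mol.

One check remains: how much does the difference in barrier hang on the method? At the level used for the geometries, the barrier in electronic energy above the separated molecules at B3LYP-D3(BJ)/def2-SVP in the gas phase for the methoxymethyl member, 5.4 kcal/mol, is lower than that for the cyclopropyl member, 7.7 kcal/mol.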